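Notes to self on the azide plus alkene step, `C[Si](C)(C)[N:2]=[N+:4]=[N-:3].C1CC1[CH:6]=[CH2:7]>>C[Si](C)(C)[N:2]1[N:4]=[N:3][C@H:6](C2CC2)[CH2:7]1`. Start with what sits where. In `C[Si](C)(C)[N:2]=[N+:4]=[N-:3]` the trimethylsilyl group is on N2, N4 is the middle nitrogen with the formal positive charge, and N3 is the free end with the formal negative charge. In `C1CC1[CH:6]=[CH2:7]` the cyclopropyl ring hangs on C6, and C7 is the plain methylene end of the alkene. The product `C[Si](C)(C)[N:2]1[N:4]=[N:3][C@H:6](C2CC2)[CH2:7]1` has N2 joined to C7 and N3 joined to C6, so the silyl-bearing nitrogen ends up next to the methylene carbon and the cyclopropyl-bearing carbon ends up next to the free nitrogen end.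

Bond bookkeeping from the drawings: N2-C7 forms and N3-C6 forms. C7-C6 drops to a single bond, and N2-N4 drops to a single bond as well. The silyl group and the three-membered carbon ring come through untouched. At the saddle point the reacting atoms form a ring of five atoms.

What I want to keep from this entry is how the numbers depend on the level named beside them. All structures, meaning the saddle point and the minima on both sides, were optimised once; every other level is a single point on those structures. Convention for what comes next: unless something else is named, an energy here is an electronic energy at B3LYP-D3(BJ)/def2-SVP in the gas phase, and a barrier is counted from the separated molecules.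

How high is the barrier at the level that found the geometries? The answer is a barrier of 18.6 kcal/mol in electronic energy above the separated molecules at B3LYP-D3(BJ)/def2-SVP in the gas phase. The matching energy balance is a -19.8 kcal/mol reaction energy in electronic energy between the separate, relaxed molecules of the two sides at B3LYP-D3(BJ)/def2-SVP in the gas phase.

What does each other level give? Start with the other levels that keep the same basis set. One of them yields a barrier of 18.3 kcal/mol in electronic energy above the separated molecules at PBE0-D3(BJ)/def2-SVP//B3LYP-D3(BJ)/def2-SVP in the gas phase. As a shift, set against B3LYP-D3(BJ)/def2-SVP, PBE0-D3(BJ)/def2-SVP//B3LYP-D3(BJ)/def2-SVP moves the barrier, counted from the separated molecules, by 0.3 kcal/mol, which counts as about the same, both in electronic energy in the gas phase. For the second level in that basis set, set against B3LYP-D3(BJ)/def2-SVP, ωB97X-D/def2-SVP//B3LYP-D3(BJ)/def2-SVP raises the barrier, counted from the separated molecules, by 3.8 kcal/mol, both in electronic energy in the gas phase.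

Now the levels with the other basis set. The single points return a barrier of 21.5 kcal/mol in electronic energy above the separated molecules at PBE0-D3(BJ)/def2-TZVP//B3LYP-D3(BJ)/def2-SVP in the gas phase. Here set against B3LYP-D3(BJ)/def2-SVP, PBE0-D3(BJ)/def2-TZVP//B3LYP-D3(BJ)/def2-SVP raises the barrier, counted from the separated molecules, by 2.9 kcal/mol, both in electronic energy in the gas phase. Next in the row, set against B3LYP-D3(BJ)/def2-SVP, ωB97M-V/def2-TZVP//B3LYP-D3(BJ)/def2-SVP raises the barrier, counted from the separated molecules, by 5.6 kcal/mol, both in electronic energy in the gas phase. The remaining entry is a barrier of 26.7 kcal/mol in electronic energy above the separated molecules at M06-2X/def2-TZVP//B3LYP-D3(BJ)/def2-SVP in the gas phase. Its reaction energy comes out as a -19.6 kcal/mol reaction energy in electronic energy between the separate, relaxed molecules of the two sides at M06-2X/def2-TZVP//B3LYP-D3(BJ)/def2-SVP in the gas phase. For the shift, set against B3LYP-D3(BJ)/def2-SVP, M06-2X/def2-TZVP//B3LYP-D3(BJ)/def2-SVP raises the barrier, counted from the separated molecules, by 8.1 kcal/mol, both in electronic energy in the gas phase.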